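Here is the step, `[CH2:9]=[S+:5][O-:7].CC(C)(C)C(=O)[CH:3]=[CH2:6]>>CC(C)(C)C(=O)[C@H:3]1[CH2:9][S:5][O:7][CH2:6]1`: which bonds have to be made and which broken?

Two bonds have to be made: C9-C3, which ties the carbon of the sulfine to the alkene carbon bearing the ketone, and O7-C6, which ties the oxygen of the sulfine to the methylene end of the alkene. In the drawing, C9-S5 and C3-C6 each drops to a single bond.

As drawn, from left to right, this step is a 1,3-dipolar cycloaddition of a sulfine (a thiocarbonyl oxide) to an alkene.

On the left stand two separate open-chain molecules. The sulfine `[CH2:9]=[S+:5][O-:7]` is a chain of three heavy atoms running from the methylene carbon C9 through S5 to O7, with a formal positive charge on S5 and a formal negative charge on O7. Its partner `CC(C)(C)C(=O)[CH:3]=[CH2:6]` is a vinyl ketone. The carbonyl of a tert-butyl ketone stands on C3, and C6 is the unsubstituted methylene end of the double bond.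

On the right stands one molecule, `CC(C)(C)C(=O)[C@H:3]1[CH2:9][S:5][O:7][CH2:6]1`. It is a five-membered ring holding the three sulfine atoms and the two alkene carbons, read round as C3, C9, S5, O7, C6. The ring has one sulfur and one oxygen, bonded to each other, and three carbons. The product carries no formal charges. C3 is now a stereocentre, drawn with one configuration.

In this class two molecules become one; both reaction energies are taken between the separate, relaxed molecules of the two sides, the reactant side's energy being taken off the product side's; everything here is at B3LYP-D3(BJ)/def2-SVP in the gas phase, the geometries and harmonic frequencies too; each species counts as an ideal gas at 1 atm, 298.15 K.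

For this step the calculation gives a reaction energy of -43.9 kcal/mol in electronic energy and of -25.9 kcal/mol in free energy: its correction is +18.0 kcal/mol.

The entropy term alone comes to +13.8 kcal/mol: the product is one molecule where two moved and turned freely, and that motion is now vibration; the remaining +4.2 kcal/mol of the correction comes from zero-point energy and thermal enthalpy.

Class aside, over 22,021 computed steps in which two molecules become one, none larger than 28 non-hydrogen atoms, +18.1 kcal/mol is the median correction, and from +16.1 kcal/mol to +19.7 kcal/mol lie four in five; for a similar step of a class not counted here: add 18.1 kcal/mol to its electronic reaction energy; margin 2.0 kcal/mol. That margin comes from the classes counted, most of them cycloadditions, and does not hold for every class: many steps that join two molecules add only about 15 kcal/mol.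

The 512 steps counted for this class have their median correction at +18.6 kcal/mol, and four in five of the corrections lie between +17.7 kcal/mol and +19.7 kcal/mol; the step told here stands inside that range.

To estimate the reaction energy in free energy of a further step of this class, add 18.6 kcal/mol to its electronic reaction energy and allow 1.1 kcal/mol, that range's farthest reach from its median; it is the correction's spread that the margin measures: how accurate the reaction energy is at this level is another matter.

Here the rule by the count of molecules yields -25.8 kcal/mol and the calculation -25.9 kcal/mol: a gap of 0.1 kcal/mol, inside that rule's margin of 2.0 kcal/mol.

With the class's median instead, -43.9 kcal/mol plus 18.6 kcal/mol makes -25.3 kcal/mol, 0.6 kcal/mol away from the computed -25.9 kcal/mol, inside the class's margin of 1.1 kcal/mol; on this step the rule by the count of molecules is the closer of the two. A basis as small as def2-SVP describes oxidised sulfur poorly. With the geometries unchanged, a better level, ωB97M-V/def2-TZVP, gives this step an electronic reaction energy of -35.0 kcal/mol.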